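`CC(=O)c1ccc([C:10]2=[C:5](Cl)[C:2](=[O:3])[C:7](=[O:1])[O:8]2)cc1>>CC(=O)c1ccc([C:10]([C:5](Cl)=[C:2]=[O:3])=[O:8])cc1.[C-:7]#[O+:1]`

`Cl[C:5]1=[C:10](C2OCCO2)[O:8][C:7](=[O:1])[C:2]1=[O:3]>>[O+:1]#[C-:7].Cl[C:5]([C:10](C1OCCO1)=[O:8])=[C:2]=[O:3]`

As drawn, from left to right, either reaction is a loss of carbon monoxide from a furan-2,3-dione to an alpha-oxoketene.

Both the 4-acetylphenyl member and the 1,3-dioxolan-2-yl member start from the same ring. It is a five-membered ring of four carbons and one oxygen, with two adjacent carbonyl groups and a carbon-carbon double bond that carries a chlorine atom at one end. Its atoms run O8, C7, C2, C5, C10 and back to O8: C7 bears O1, C2 bears O3, C5 bears the chlorine, and C5 and C10 share the ring double bond.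

In both reactions two bonds break, O8-C7 and C2-C7, and no new bond between separate atoms is drawn. The ring opens and C7 departs with O1. As drawn, O8-C10 rises to a double bond, C5-C10 drops to a single bond, C2-C5 rises to a double bond, and C7-O1 rises to a triple bond.

The one group that differs stands on C10. In the 4-acetylphenyl member it is a benzene ring joined to C10 through one ring carbon, with an acetyl group at the para position. In the 1,3-dioxolan-2-yl member it is a saturated ring of three carbons and two oxygens, joined through the carbon between the two oxygens. C10 keeps its bonds to O8 and C5, and its neighbour O8 is the atom that loses C7.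

Each member gives carbon monoxide and an alpha-oxoketene in which C5, C2 and O3 form the ketene unit and C10 and O8 form the ketone carbonyl, with the chlorine on C5 and the varied group on C10.

Either member's barrier starts from the reactant at its lowest located minimum; no structure is optimised anew for either level: the geometries are those of B3LYP-D3(BJ)/def2-SVP; at 1.0 kcal/mol or less a gap counts as too close to call; electronic energy and the gas phase hold for every barrier here.

At B3LYP-D3(BJ)/def2-SVP the calculation gives 35.0 kcal/mol for the 4-acetylphenyl member and 30.1 kcal/mol for the 1,3-dioxolan-2-yl member; between the two lies a gap of 4.9 kcal/mol, the 1,3-dioxolan-2-yl member being the lower.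

At B3LYP-D3(BJ)/def2-TZVP one finds a barrier of 31.3 kcal/mol for the 4-acetylphenyl member and of 27.2 kcal/mol for the 1,3-dioxolan-2-yl member: the 1,3-dioxolan-2-yl member has the lower one, by 4.1 kcal/mol.

The change from B3LYP-D3(BJ)/def2-SVP to B3LYP-D3(BJ)/def2-TZVP moves the 4-acetylphenyl member's barrier by -3.7 kcal/mol and the 1,3-dioxolan-2-yl member's by -2.9 kcal/mol; the 1,3-dioxolan-2-yl member's barrier less the 4-acetylphenyl member's makes a gap of -4.9 kcal/mol before the change and of -4.1 kcal/mol after, a move of 0.8 kcal/mol.

Over 345 counted pairs, made of 238 reactions of this class, by size, the median move is 3.4 kcal/mol for a barrier and 0.2 kcal/mol for a gap, and eight gaps of ten move by 0.7 kcal/mol or less; where the gap is called at B3LYP-D3(BJ)/def2-SVP, in 196 pairs, the order holds at B3LYP-D3(BJ)/def2-TZVP in 179, turns in none and is too close to call in 17; this pair is one of those counted.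

Turning to a further pair of the class, the estimate of the gap at B3LYP-D3(BJ)/def2-TZVP is the gap at B3LYP-D3(BJ)/def2-SVP, to within 0.7 kcal/mol in eight cases of ten; a single barrier is another matter: its median move, 3.4 kcal/mol, is at least twice the gap's, 0.2 kcal/mol; these numbers leave aside how near either level comes to the truth.

Here the gap moves by 0.8 kcal/mol and so lies beyond the 0.7 kcal/mol that eight of ten keep; the order of the two holds, with the 1,3-dioxolan-2-yl member the lower at B3LYP-D3(BJ)/def2-SVP as at B3LYP-D3(BJ)/def2-TZVP.

How often such an estimate holds was counted on some computed cases of the class; for further cases it may hold less often.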